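`Cl[C:6]#[N+:4][N-:1]c1ccccc1.c1ccc([C:3]#[CH:8])nc1`

What becomes of the atoms in this step, and how far is its reaction energy corrected when two molecules end up as one?

The ring in which the bonds change has five atoms, C6, N4, N1, C8 and C3, and the reaction as drawn shows where each of them comes from: `Cl[C:6]#[N+:4][N-:1]c1ccccc1.c1ccc([C:3]#[CH:8])nc1>>Cl[c:6]1[n:4][n:1](-c2ccccc2)[cH:8][c:3]1-c1ccccn1`. As drawn, from left to right, this step is a 1,3-dipolar cycloaddition of a nitrile imine to an alkyne.

The nitrile imine is the molecule `Cl[C:6]#[N+:4][N-:1]c1ccccc1`, a chain of three atoms, C6, N4 and N1, with a triple bond C6-N4, a positive formal charge on N4 and a negative one on N1. Its carbon end, C6, carries a chlorine atom, and its nitrogen end, N1, carries a phenyl ring. The alkyne is `[CH:8]#[C:3]c1ccccn1`, with its triple bond C3-C8. C3 carries a pyridine ring, joined through the ring carbon next to the pyridine nitrogen, and C8 is the terminal end, carrying a hydrogen atom. The one product, `Cl[c:6]1[n:4][n:1](-c2ccccc2)[cH:8][c:3]1-c1ccccn1`, is a neutral pyrazole, and both formal charges of the nitrile imine are gone from it. Two bonds are new on the product side. C6-C3 forms between the chlorine-bearing carbon and the pyridine-bearing carbon. N1-C8 forms between the phenyl-bearing nitrogen and the hydrogen-bearing carbon of the alkyne. No pair of bonded atoms comes apart in the drawing. Both triple bonds of the left side, C6-N4 and C3-C8, are ring bonds of the pyrazole on the right.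

The two reaction energies told here are taken between the separate, relaxed molecules of the two sides, as the product side's energy less the reactant side's; energies, geometries and harmonic frequencies alike come from B3LYP-D3(BJ)/def2-SVP, gas phase; the class is one in which two molecules become one; 298.15 K, every species an ideal gas at 1 atm. For this step the calculation gives a reaction energy of -117.7 kcal/mol in electronic energy and of -98.6 kcal/mol in free energy: its correction is +19.1 kcal/mol. The entropy term alone comes to +14.8 kcal/mol: the product is one molecule where two moved and turned freely, and that motion is now vibration; the rest of the correction, +4.3 kcal/mol, is zero-point energy and thermal enthalpy. Leaving the class aside and counting all 22,021 computed steps in which two molecules become one, none larger than 28 non-hydrogen atoms, around a median of +18.1 kcal/mol, four in five of the corrections lie from +16.1 kcal/mol to +19.7 kcal/mol; a step of an unknown class can go by this: add 18.1 kcal/mol to its electronic reaction energy, give or take 2.0 kcal/mol. The margin is too narrow for some kinds of joining, though, whose correction is only about 15 kcal/mol. Among 384 counted steps of this class the median correction is +20.0 kcal/mol; +18.5 kcal/mol to +21.5 kcal/mol holds four in five; this step lies inside that range. Knowing the class sharpens the estimate: add 20.0 kcal/mol to the electronic reaction energy of a further step to reach the one in free energy, margin 1.5 kcal/mol, as far as that range reaches from the median; the two margins come from how far the corrections scatter; the error of the level itself is in neither. The coarser rule, worked on this step, gives -99.6 kcal/mol where the calculation has -98.6 kcal/mol: 1.0 kcal/mol apart, inside the coarser rule's margin of 2.0 kcal/mol. With the class known, -117.7 kcal/mol plus 20.0 kcal/mol comes to -97.7 kcal/mol, which leaves 0.9 kcal/mol to the computed -98.6 kcal/mol, inside the class's margin of 1.5 kcal/mol; of the two the class's rule lands nearer.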